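`CCO[C:4]1=[C:5](C(=O)OC)[C:2](=[O:6])[C:8](=[O:1])[N:3]1C>>CCO/[C:4]([C:5](C(=O)OC)=[C:2]=[O:6])=[N:3]\C.[C-:8]#[O+:1]`

`COC(=O)[C:5]1=[C:4](C(F)(F)F)[N:3](C)[C:8](=[O:1])[C:2]1=O>>COC(=O)[C:5](/[C:4](C(F)(F)F)=[N:3]/C)=[C:2]=O.[C-:8]#[O+:1]`

The pair shown is made of two reactions of a single class: from left to right as drawn, a loss of carbon monoxide from a pyrrole-2,3-dione to an imidoylketene each time.

The ethoxy member and the trifluoromethyl member each start from one five-membered ring with one nitrogen and four carbons. Its atoms run N3, C4, C5, C2, C8 and back to N3. C2 and C8 are carbonyl carbons, C5-C4 is the ring double bond, N3 bears a methyl group, and C5 bears the methyl ester group. The right-hand side of each reaction holds two molecules: an open-chain imidoylketene and carbon monoxide, which consists of C8 and O1. Two bonds break, N3-C8 and C8-C2, and the ring is gone with them. N3-C4 rises to a double bond. C2-C5 rises to a double bond, which gives the ketene unit on C5 and C2. C5-C4 drops to a single bond. C8-O1 rises to the triple bond of carbon monoxide. The one group that is changed stands on C4 on both sides: in the ethoxy member it is an ethoxy group, bound through its oxygen, and in the trifluoromethyl member a trifluoromethyl group, bound through its carbon. It therefore sits on an atom whose bonds change, in the ring on the left-hand side and at the carbon-nitrogen double bond of the imidoylketene on the right-hand side. Neither broken bond ends on C4: N3 stands between C4 and N3-C8, and C5 and C2 stand between C4 and C8-C2.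

Two reaction energies within 1.0 kcal/mol of each other are too close to call; otherwise the more negative one is named as the lower; reactants and products keep the structures optimised at B3LYP-D3(BJ)/def2-SVP, where their harmonic frequencies are computed as well; both reaction energies are defined alike: the difference between the separate, relaxed molecules of the two sides, with the left-hand side subtracted; only the kind of energy changes; level and medium stay B3LYP-D3(BJ)/def2-SVP and the gas phase; the conditions behind a free energy are an ideal gas at 1 atm for each molecule, and 298.15 K; where one molecule becomes two, vibration is traded for the free motion of a further molecule, and the entropy so gained puts the reaction energy in free energy below the electronic one.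

In electronic energy the ethoxy member shows a reaction energy of 41.6 kcal/mol, the trifluoromethyl member one of 35.2 kcal/mol: the trifluoromethyl member is lower in reaction energy by 6.4 kcal/mol.

In free energy the reaction energy of the ethoxy member is 24.7 kcal/mol and that of the trifluoromethyl member 19.2 kcal/mol: a difference of 5.5 kcal/mol, and the trifluoromethyl member lies lower.

The trifluoromethyl member's reaction energy less the ethoxy member's equals the energy of an exchange on paper, in which the trifluoromethyl member's reaction runs forwards and the ethoxy member's backwards.

As the kind of energy changes, the ethoxy member's reaction energy shifts by -16.9 kcal/mol, the trifluoromethyl member's by -16.0 kcal/mol; the difference reads -6.4 kcal/mol in electronic energy and -5.5 kcal/mol in free energy and so changes by 0.9 kcal/mol.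

For 202 pairs from 139 reactions of the class, the median shift of a reaction energy is 16.5 kcal/mol in size, the median change of a difference 0.4 kcal/mol; eight in ten differences change by 0.8 kcal/mol or less; for the 150 pairs that can be ranked in electronic energy, the ranking in free energy is the same in 144, reversed in none and too close to call in 6; this pair is part of that count.

In the case of one more pair from this class, carry the difference in electronic energy over unchanged; eight times out of ten the difference in free energy lies within 0.8 kcal/mol of that; in 144 of the 150 ranked pairs the lower member stays the same; single reaction energies are shifted at least twice as much, 16.5 kcal/mol against 0.4 kcal/mol in the median; the counts compare one setting with the other and give no verdict on the harmonic treatment.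

This pair's own difference changes by 0.9 kcal/mol between the two settings, outside the rule's 0.8 kcal/mol; the trifluoromethyl member stays the lower member, in electronic energy and in free energy.

How often such an estimate holds was counted on some computed cases of the class; for further cases it may hold less often.

On the same geometries the more reliable ωB97M-V/def2-TZVP gives electronic reaction energies of +30.8 kcal/mol for the ethoxy member and +24.4 kcal/mol for the trifluoromethyl member.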